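Which bonds have to be made, and which have to lose order, in `CC(=O)[N-:4][N+:9](C)=[CH2:6].C[C:3]#[C:5]c1ncco1>>CC(=O)[N:4]1[N:9](C)[CH2:6][C:3](C)=[C:5]1c1ncco1`? The drawing names them. C6-C3 forms and N4-C5 forms. C6-N9, a double bond on the left, drops to a single bond. C3-C5, a triple bond on the left, is a double bond on the right. On the left N4 carries the negative charge and N9 the positive one; on the right both are neutral, and they stand bonded to each other in a ring of five atoms: N4, N9, C6, C3 and C5. The methyl group stays on C3, the oxazole ring on C5 and the acetyl group on N4.

As drawn, from left to right, this step is a 1,3-dipolar cycloaddition of an azomethine imine to an alkyne.

A careful reader now has three things to ask. How high is the saddle point between the complex of the two partners and the product? How much energy separates the two ends of the path? And does either answer belong to one level alone, or does it change when the level changes?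

Each number needs its origin stated. The saddle point and the minima on both sides were optimised at B3LYP-D3(BJ)/def2-SVP; each other level named below is a single point on those structures. Here the level is B3LYP-D3(BJ)/def2-SVP in the gas phase, energies are told in electronic energy and a barrier is measured from the complex of the two partners, save where something else is named.

Take the height of the saddle point. The calculation finds a barrier of 12.5 kcal/mol in electronic energy above the complex of the two partners at B3LYP-D3(BJ)/def2-SVP in the gas phase. The two ends of the path come with a -52.9 kcal/mol reaction energy in electronic energy between the minima at the two ends of the path at B3LYP-D3(BJ)/def2-SVP in the gas phase.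

Now the question of the level. What does the saddle point come to when the energy is taken at B3LYP/def2-SVP? The single point there yields a barrier of 13.8 kcal/mol in electronic energy above the complex of the two partners at B3LYP/def2-SVP//B3LYP-D3(BJ)/def2-SVP in the gas phase. Going from B3LYP-D3(BJ)/def2-SVP to B3LYP/def2-SVP//B3LYP-D3(BJ)/def2-SVP, in electronic energy in the gas phase, raises the barrier, counted from the complex of the two partners, by 1.3 kcal/mol. The reaction energy needs its own check, and for the two ends of the path this single point brings a -51.3 kcal/mol reaction energy in electronic energy between the minima at the two ends of the path at B3LYP/def2-SVP//B3LYP-D3(BJ)/def2-SVP in the gas phase.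

One level remains to be tried, ωB97X-D/def2-SVP. What does it give for the saddle point? Its single point has a barrier of 14.5 kcal/mol in electronic energy above the complex of the two partners at ωB97X-D/def2-SVP//B3LYP-D3(BJ)/def2-SVP in the gas phase. Going from B3LYP-D3(BJ)/def2-SVP to ωB97X-D/def2-SVP//B3LYP-D3(BJ)/def2-SVP, in electronic energy in the gas phase, raises the barrier, counted from the complex of the two partners, by 2.0 kcal/mol. And the two ends of the path? Here the calculation has a -60.9 kcal/mol reaction energy in electronic energy between the minima at the two ends of the path at ωB97X-D/def2-SVP//B3LYP-D3(BJ)/def2-SVP in the gas phase. Outside that comparison, ωB97M-V/def2-TZVP, which benchmarks usually find more accurate, gives this step a reaction energy of -55.6 kcal/mol on the same geometries.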